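`C[C:4](=[O:5])[N:8](C)[SiH2:2]C(F)(F)F>>C/[C:4]([O:5][SiH2:2]C(F)(F)F)=[N:8]\C`

`CC[SiH2:2][N:8](C)[C:4](C)=[O:5]>>CC[SiH2:2][O:5]/[C:4](C)=[N:8]/C`

Read from left to right, both reactions drawn here are of one class: each is a 1,3-shift of a silyl group from nitrogen to oxygen.

The single change between the two structures lies on silicon: Si2 carries a trifluoromethyl group in the trifluoromethyl member and an ethyl group in the ethyl member. In each member this group is bonded to Si2 through carbon, and Si2 also bears two hydrogens. The rest of the drawing is common to both reactions. Each reactant is an acetamide whose nitrogen, N8, bears a methyl group and the silyl group, while the carbonyl carbon, C4, bears a methyl group and a double bond to O5. In both reactions the Si2-O5 bond forms and the Si2-N8 bond breaks. C4-O5 drops to a single bond, and N8-C4 rises to a double bond. The varied group therefore sits directly on a reacting atom: Si2 is the atom that gains one bond and loses another, and the group's own bonds are drawn alike in reactant and product. Each product is a silyl imidate, in which O5 links C4 to Si2 and N8 is bonded to C4 and its methyl group.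

The zero of both barriers is the reactant at its lowest located minimum; two barriers that lie 1.0 kcal/mol or less apart count as too close to call; electronic energy and the gas phase apply to every barrier here; each structure is the one optimised at B3LYP-D3(BJ)/def2-SVP, whatever the level of its energy.

At B3LYP-D3(BJ)/def2-SVP, the trifluoromethyl member has a barrier of 9.1 kcal/mol and the ethyl member one of 15.8 kcal/mol; the gap is 6.7 kcal/mol, and the lower barrier is the trifluoromethyl member's.

The trifluoromethyl member's barrier stands at 6.7 kcal/mol and the ethyl member's at 13.5 kcal/mol at ωB97M-V/def2-TZVP: the trifluoromethyl member has the lower barrier, by 6.8 kcal/mol.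

The change from B3LYP-D3(BJ)/def2-SVP to ωB97M-V/def2-TZVP moves the trifluoromethyl member's barrier by -2.4 kcal/mol and the ethyl member's by -2.3 kcal/mol; the gap, the ethyl member's barrier less the trifluoromethyl member's, goes from +6.7 kcal/mol to +6.8 kcal/mol: a move of 0.1 kcal/mol.

Taking the counted pairs of the class together, 244 pairs of 171 reactions, a gap moves by 0.4 kcal/mol in the median where a barrier moves by 2.1 kcal/mol (sizes alone), and by 0.8 kcal/mol or less in eight pairs of ten; among the 162 pairs with a called gap at B3LYP-D3(BJ)/def2-SVP the order is the same at ωB97M-V/def2-TZVP for 134, the other way round for none and too close to call for 28; the count takes in this pair too.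

Should a further pair of this class come up, take the gap at B3LYP-D3(BJ)/def2-SVP as the estimate of the gap at ωB97M-V/def2-TZVP, usually to within 0.8 kcal/mol; a barrier by itself moves by 2.1 kcal/mol in the median, at least twice as far as a gap (0.4 kcal/mol); what is counted is what the change of level does to a pair's gap, not the error of either level.

This pair's own move of the gap, 0.1 kcal/mol, lies within the 0.8 kcal/mol that covers eight cases of ten; the order of the two holds, with the trifluoromethyl member the lower at B3LYP-D3(BJ)/def2-SVP as at ωB97M-V/def2-TZVP.

How often such an estimate holds was counted on some computed cases of the class; for further cases it may hold less often.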